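`CC(C)/[CH:3]=[CH:2]/C.FC(F)(F)[C:5](=[O:7])[O:10][OH:8]>>CC(C)[C@H:3]1[C@H:2](C)[O:8]1.FC(F)(F)[C:5]([OH:7])=[O:10]`

`COB(OC)/[CH:3]=[CH:2]/C.FC(F)(F)[C:5](=[O:7])[O:10][OH:8]>>COB(OC)[C@@H:3]1[C@@H:2](C)[O:8]1.FC(F)(F)[C:5]([OH:7])=[O:10]`

The two reactions drawn here belong to one class: read from left to right, each is an epoxidation of an alkene by a peracid (the Prilezhaev reaction).

The single change between the two structures is the group on C3 of the alkene: an isopropyl group in the isopropyl member, a dimethoxyboryl group in the dimethoxyboryl member. The isopropyl group is joined to C3 through its central carbon; the dimethoxyboryl group is joined through boron, which also bears two methoxy groups. C3 is one of the two alkene carbons and gains a bond in the reaction, placing the varied group directly on a reacting atom. The other alkene carbon, C2, carries a methyl group and a hydrogen. The oxidant is the same in both members: a peracid whose carbon C5 bears a trifluoromethyl group, the carbonyl oxygen O7 and the peroxy oxygen O10, with O8 and then H8 attached to O10. The bond changes are also the same in both members. O8 is the oxygen transferred to the alkene: C2-O8 and C3-O8 form, and C2-C3 drops to a single bond. O8-O10 breaks, and O8-H8 breaks. H8 ends on O7, where H8-O7 forms. C5-O7 drops to a single bond, and O10-C5 rises to a double bond. The products of each member are an epoxide and trifluoroacetic acid. Each epoxide has a three-membered ring of two carbons and one oxygen. In that ring, C3 retains the varied group and C2 retains the methyl group.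

The energies at both levels rest on the geometries optimised at B3LYP-D3(BJ)/def2-SVP; a gap is called only where it is larger than 1.0 kcal/mol; a barrier means, for both members, the height above the separated molecules; the kind of energy and the medium stay the same throughout: electronic energy, in the gas phase.

The isopropyl member's barrier stands at 17.4 kcal/mol and the dimethoxyboryl member's at 19.5 kcal/mol at M06-2X/def2-TZVP; between the two lies a gap of 2.1 kcal/mol, the isopropyl member being the lower.

The barriers at ωB97M-V/def2-TZVP are 13.8 kcal/mol for the isopropyl member and 15.1 kcal/mol for the dimethoxyboryl member: the isopropyl member has the lower barrier, by 1.3 kcal/mol.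

Going from M06-2X/def2-TZVP to ωB97M-V/def2-TZVP, the barrier of the isopropyl member moves by -3.6 kcal/mol, that of the dimethoxyboryl member by -4.4 kcal/mol; the gap, the dimethoxyboryl member's barrier less the isopropyl member's, goes from +2.1 kcal/mol to +1.3 kcal/mol: a move of 0.8 kcal/mol.

With 570 pairs of 412 reactions of this class counted, the sizes of the moves have these medians: 4.1 kcal/mol for a barrier, 0.2 kcal/mol for a gap; for eight of ten gaps the move is 0.5 kcal/mol or less; where the gap is called at M06-2X/def2-TZVP, in 443 pairs, the order holds at ωB97M-V/def2-TZVP in 422, turns in none and is too close to call in 21; this pair is one of those counted.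

For a further pair of this class, carry the gap over from M06-2X/def2-TZVP to ωB97M-V/def2-TZVP unchanged and allow 0.5 kcal/mol, which covers eight cases of ten; a barrier by itself moves by 4.1 kcal/mol in the median, at least twice as far as a gap (0.2 kcal/mol); the 0.5 kcal/mol comes from the spread of the gaps' moves and says nothing of the error of either level.

This pair's gap moves by 0.8 kcal/mol, beyond the allowance of 0.5 kcal/mol; and the order stands: the lower barrier is the isopropyl member's at M06-2X/def2-TZVP and at ωB97M-V/def2-TZVP.

How often such an estimate holds was counted on some computed cases of the class; for further cases it may hold less often.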